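The groups on and next to the reacting atoms can be read off the reaction as drawn: `CC(=O)[N-:2]/[N+:9](C)=[N:4]/C.COC(=O)O[CH:7]=[CH2:5]>>COC(=O)O[C@H:7]1[N:4](C)[N:9](C)[N:2](C(C)=O)[CH2:5]1`. As drawn, from left to right, this step is a 1,3-dipolar cycloaddition of an azimine to an alkene. The azimine `C/[N:4]=[N+:9](\C)[N-:2]C(C)=O` is an open chain of three nitrogen atoms, with N9 in the middle and N2 and N4 at its two ends. N2 bears the formal negative charge and an acetyl group, attached through the carbonyl carbon. N9 bears the formal positive charge and a methyl group. N4 bears a methyl group as well and is joined to N9 by a double bond. The alkene `[CH2:5]=[CH:7]OC(=O)OC` has two different ends: C7 carries one hydrogen and the oxygen of the methoxycarbonyloxy group, and C5 is a methylene end. The new bond N4-C7 joins the methyl-bearing nitrogen to the oxygen-bearing carbon, and the new bond N2-C5 joins the acetyl-bearing nitrogen to the methylene carbon in the same step. N4-N9 drops to a single bond, and C7-C5 drops to a single bond. The product `COC(=O)O[C@@H:7]1[CH2:5][N:2](C(C)=O)[N:9](C)[N:4]1C` is neutral at every atom and contains a five-membered ring that runs through C7, N4, N9, N2 and C5, with three adjacent nitrogen atoms and two adjacent carbon atoms. Each ring nitrogen has three single bonds. C7 is a stereocentre that bears hydrogen, the carbonate oxygen, N4 and C5. The structures are the gas-phase ones throughout, and a solvent model is laid on them in single-point calculations; the zero of every barrier is the separated molecules; one level serves throughout, B3LYP-D3(BJ)/def2-SVP, and the energies are electronic. In the gas phase this step's barrier is 7.0 kcal/mol; in a conductor-like polarizable continuum model of toluene it is 9.7 kcal/mol: the change of medium shifts the barrier by +2.7 kcal/mol. Among the steps counted for the class, 203 in all, this change of medium moves the barrier by +2.3 kcal/mol in the median; +1.0 kcal/mol to +3.5 kcal/mol covers eight of ten steps; this step, itself counted, lies within that span. For a further step that belongs to this class, to get the barrier in the conductor-like model of toluene, add 2.3 kcal/mol to the one in the gas phase, plus or minus 1.3 kcal/mol (so far does the span reach from its median); no error of a continuum model is in that margin, only the spread of the shift; at 1.3 kcal/mol the margin is over half of the median's 2.3 kcal/mol: the rule says which way the barrier shifts rather than how far. For the step at hand, 7.0 kcal/mol plus 2.3 kcal/mol gives 9.3 kcal/mol; computed in the conductor-like model of toluene, the barrier is 9.7 kcal/mol; the gap, 0.4 kcal/mol, lies inside the margin; without the 2.3 kcal/mol of the rule the gap is 2.7 kcal/mol. This step's numbers are for its endo transition state. On the same geometries the more reliable ωB97M-V/def2-TZVP gives this step a gas-phase barrier of 16.6 kcal/mol.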